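The question is how the two possible orientations of a cycloaddition between an azide and a cyclopentene ring compare at their transition states.

Both paths set out from the same two structures, the azide `C[N:5]=[N+:9]=[N-:1]` and the alkene `CC(=O)OC[C:8]1=[CH:3]CCC1`, and they differ in which azide end meets which alkene carbon. In the azide, N5 carries the methyl group, N9 is the central atom and N1 is the terminal atom. In the alkene, C3-C8 is the double bond of a ring of five carbons; C8 carries the acetoxymethyl group and C3 carries a hydrogen. Each azide end has to bond to one alkene carbon, so a new ring of five atoms closes through N5, N9, N1, C3 and C8 on either path.

The path named acetoxymethyl-bearing carbon at terminal nitrogen is drawn as `C[N:5]=[N+:9]=[N-:1].CC(=O)OC[C:8]1=[CH:3]CCC1>>CC(=O)OC[C@:8]12CCC[C@H:3]1[N:5](C)[N:9]=[N:1]2`. Here N5-C3 forms and N1-C8 forms. The path named acetoxymethyl-bearing carbon at substituted nitrogen is drawn as `C[N:5]=[N+:9]=[N-:1].CC(=O)OC[C:8]1=[CH:3]CCC1>>CC(=O)OC[C@@:8]12CCC[C@@H:3]1[N:1]=[N:9][N:5]2C`. Here N5-C8 forms and N1-C3 forms. On both paths C3-C8 drops to a single bond and N5-N9 drops to a single bond.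

Three questions stand open. How far have the new bonds come at each transition state? What barrier does each path have? Can the calculation separate the two paths?

The geometries come to the first question, and progress along a bond is read from its bond order: by bond order is meant the Wiberg bond order in the IAO basis, at B3LYP-D3(BJ)/def2-SVP. Take the path with the acetoxymethyl-bearing carbon at terminal nitrogen. The optimised structure of its transition state shows N5-C3 at 2.18 Å and N1-C8 at 2.21 Å at the transition state of the acetoxymethyl-bearing carbon at terminal nitrogen path. In the same structure, N5-C3 stands at 31% of its change in bond order, and N1-C8 stands at 32% of its change in bond order.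

Now take the path with the acetoxymethyl-bearing carbon at substituted nitrogen. Its optimised transition state has N5-C8 at 2.20 Å and N1-C3 at 2.14 Å at the transition state of the acetoxymethyl-bearing carbon at substituted nitrogen path. Here N5-C8 stands at 30% of its change in bond order, and N1-C3 stands at 36% of its change in bond order.

The second question needs energies. Energies are given in electronic energy at ωB97M-V/def2-TZVP//B3LYP-D3(BJ)/def2-SVP in the gas phase and a barrier is counted from the separated molecules, unless something else is named. Set side by side, the barrier in electronic energy above the separated molecules at ωB97M-V/def2-TZVP//B3LYP-D3(BJ)/def2-SVP in the gas phase on the acetoxymethyl-bearing carbon at substituted nitrogen path, 17.1 kcal/mol, and that on the acetoxymethyl-bearing carbon at terminal nitrogen path, 16.8 kcal/mol, are about the same.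

How wide is the gap between these two barriers? The barrier in electronic energy above the separated molecules at ωB97M-V/def2-TZVP//B3LYP-D3(BJ)/def2-SVP in the gas phase of the acetoxymethyl-bearing carbon at terminal nitrogen path and that of the acetoxymethyl-bearing carbon at substituted nitrogen path lie 0.3 kcal/mol apart, which counts as about the same.

Can a winner be named? The acetoxymethyl-bearing carbon at terminal nitrogen path and the acetoxymethyl-bearing carbon at substituted nitrogen path lie too close to name a winner.

What can be compared between the two transition states? Start with their place along the reaction coordinate: the transition state is early in both paths.

Next comes the balance between the two new bonds within each path. In the calculation, N5-C3 at the transition state of the acetoxymethyl-bearing carbon at terminal nitrogen path, 2.18 Å, and N1-C8, 2.21 Å, are about the same. The bond orders add this: N1-C8 and N5-C3 are about equally far along at the transition state of the acetoxymethyl-bearing carbon at terminal nitrogen path. The lengths of the other pair of new bonds give a separate comparison: N1-C3 at the transition state of the acetoxymethyl-bearing carbon at substituted nitrogen path, 2.14 Å, is shorter than N5-C8, 2.20 Å.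

The two products differ in where the methyl-bearing nitrogen sits on the new ring, and the energies of the two sides can be compared as well: the reaction energy in electronic energy between the separate, relaxed molecules of the two sides at ωB97M-V/def2-TZVP//B3LYP-D3(BJ)/def2-SVP in the gas phase on the acetoxymethyl-bearing carbon at substituted nitrogen path, -35.0 kcal/mol, and that on the acetoxymethyl-bearing carbon at terminal nitrogen path, -35.8 kcal/mol, are about the same.

With the method that gave the geometries, the barrier in electronic energy above the separated molecules at B3LYP-D3(BJ)/def2-SVP in the gas phase on the acetoxymethyl-bearing carbon at substituted nitrogen path, 10.9 kcal/mol, and that on the acetoxymethyl-bearing carbon at terminal nitrogen path, 10.3 kcal/mol, are about the same.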